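`CC(=O)[N-:5]/[N+:3](C)=[N:2]/C.C/[CH:7]=[CH:1]/CC#N`

Which bonds have to be made and which broken, among N2-C7, N5-C1, N2-N3 and C7-C1, in `CC(=O)[N-:5]/[N+:3](C)=[N:2]/C.C/[CH:7]=[CH:1]/CC#N>>CC(=O)[N:5]1[N:3](C)[N:2](C)[C@H:7](C)[C@H:1]1CC#N`?

As drawn, from left to right, this step is a 1,3-dipolar cycloaddition of an azimine to an alkene.

What is the dipole? It is the azimine, a chain of three nitrogen atoms: N5, N3 and N2. N5 carries the negative formal charge and an acetyl group. N3, the middle atom, carries the positive formal charge and a methyl group. A double bond joins N3 to N2, which bears a methyl group of its own.

What does the alkene bring? Its double bond joins C7 and C1. C7 bears a methyl group and one hydrogen, and C1 bears a cyanomethyl group and one hydrogen. These two substituents stand trans across the double bond as drawn.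

How does the first question resolve? N2-C7 and N5-C1 form. N2-N3 drops to a single bond, and C7-C1 drops to a single bond. As drawn, no bond breaks.

What is new in the product? It has a five-membered ring of three nitrogen atoms and two carbon atoms, and the formal charges are gone. C7 and C1 are stereocentres, each bound to one ring nitrogen.

In this class two molecules meet at the saddle point; level, geometries and harmonic frequencies: B3LYP-D3(BJ)/def2-SVP; ideal gases, 298.15 K, 1 atm each; barriers count from the separated molecules. The path computed for this step runs through the endo saddle point. A Gibbs free energy of activation adds to the electronic barrier the changes in zero-point energy, thermal enthalpy and, times minus the temperature, entropy. This step's barrier goes from 6.7 kcal/mol in electronic energy to 22.6 kcal/mol in free energy: by +15.9 kcal/mol. By itself the entropy term is +15.0 kcal/mol: two molecules that moved freely are one unit at the saddle point, and that motion is now vibration. Counted over 198 of the class's steps, the correction has a median of +15.4 kcal/mol; the middle four fifths reach from +14.1 kcal/mol to +16.4 kcal/mol; the step told here lies inside that range. For a further step of the class: its electronic barrier plus 15.4 kcal/mol, margin 1.3 kcal/mol: enough in at least four of five counted steps. Checked on this step itself: 22.1 kcal/mol from the rule, 22.6 kcal/mol from the calculation, a distance of 0.5 kcal/mol, inside the margin. On the same geometries the more reliable ωB97M-V/def2-TZVP gives this step an electronic barrier of 14.4 kcal/mol.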